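How does `O=[S:4]1(=O)[CH2:7][CH:8]=[CH:1][C:10](c2c(F)c(F)c(F)c(F)c2F)=[CH:2][CH2:9]1>>O=[S:4]=O.Fc1c(F)c(F)c(/[C:10](=[CH:1]/[CH:8]=[CH2:7])[CH:2]=[CH2:9])c(F)c1F` run, bond by bond, and what barrier does it have?

Two bonds have to break, C7-S4 and C9-S4, and both end at the sulfur atom S4. The step drawn here, read from left to right, is a cheletropic loss of sulfur dioxide from a 2,7-dihydrothiepine 1,1-dioxide to a hexa-1,3,5-triene whose middle double bond is cis along the chain. Start with the reactant, a seven-membered ring that runs S4, C7, C8, C1, C10, C2, C9 and back to S4. S4 carries two oxygen atoms, each drawn with a double bond, and its two ring neighbours are C7 and C9. Both of those are methylene carbons, each bearing two hydrogens. The four carbons between them hold two double bonds as drawn, C8-C1 and C10-C2, and a single bond, C1-C10, joins these two double bonds to each other. C8, C1 and C2 each bear one hydrogen. C10 bears a pentafluorophenyl group, a benzene ring with fluorine on all five of its free positions. With C7-S4 and C9-S4 broken, S4 leaves with its two oxygen atoms as sulfur dioxide, and the seven-membered ring is gone. In the open chain, C7-C8, C1-C10 and C2-C9 each rise to a double bond, and C8-C1 and C10-C2 each drop to a single bond. C7 and C9 are now methylene ends of the chain, and the pentafluorophenyl group stands on C10 of the middle double bond.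

Both barriers are electronic energies in the gas phase, counted from the reactant at its lowest located minimum, on geometries from B3LYP-D3(BJ)/def2-SVP. The barrier of this step: 20.7 kcal/mol at B3LYP-D3(BJ)/def2-SVP; 37.7 kcal/mol at ωB97M-V/def2-TZVP; the move, +17.0 kcal/mol. For that change the class's median is +16.9 kcal/mol over 109 steps computed alike; eight of ten lie between +16.1 kcal/mol and +17.3 kcal/mol; this step lies inside that span. Take the barrier at B3LYP-D3(BJ)/def2-SVP of a next step computed alike and add the median of its class; the barrier at ωB97M-V/def2-TZVP should lie within 0.8 kcal/mol of that: of the steps counted, eight of ten or more bear that out. Taken as it is, this step's barrier at B3LYP-D3(BJ)/def2-SVP misses the one at ωB97M-V/def2-TZVP by 17.0 kcal/mol; with the median added it reads 37.6 kcal/mol and misses by 0.1 kcal/mol: within the allowance. This step is itself among the 109 steps counted.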